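`[N+]([O-])(c1c2ccc[c:4]([NH:3][C:7](=[O:1])[C:5](F)(F)F)[c:2]2oc1C)=O`

The part that moves is the bond C7-N3, the link between a trifluoroacetyl carbonyl and the amide nitrogen in this molecule: `[N+]([O-])(c1c2ccc[c:4]([NH:3][C:7](=[O:1])[C:5](F)(F)F)[c:2]2oc1C)=O`. What happens here is a turn around the bond from carbon to nitrogen of an N-aryl amide. N3 carries H3 and the ring carbon C4, while C7 carries O1 and C5, the carbon of the trifluoromethyl group. C4 belongs to the benzene ring of a benzofuran, and its neighbour C2 is the fusion carbon that holds the ring oxygen. The furan ring bears a methyl group and a nitro group on the opposite edge of the ring system. A neural network potential named OrbMol v2 yielded energies and geometries. The drawing leaves several questions open. Which group stands beside O1 at each end of the turn? How far does C7-N3 stretch at the crossing, and does N3 stay in the plane of its neighbours? Do the carbonyl bond and the bond to the trifluoromethyl carbon respond? Does the aromatic ring keep its angle to the amide? What does the crossing cost, and which form lies lower? The side of O1 is held by C4 in the starting form and by H3 in the final form. The torsions trace the path. The torsion O1-C7-N3-H3 goes from about 175° in the starting form to 63° at the top of the barrier and to about 0° in the final form. At the top of the barrier the torsion O1-C7-N3-C4 comes to -67°; it is about 0° in the starting form and about -175° in the final form. At the top of the barrier both groups on N3 lean toward O1, one on each face of the carbonyl plane. C7-N3 is 1.36 Å in the starting form, 1.43 Å at the top of the barrier and 1.36 Å in the final form. The sum of the three bond angles at N3 reads about 340° at the top of the barrier, against 360° in the starting form and 360° in the final form. Just one of the two paths over the top was followed. In the starting form C7-O1 is 1.20 Å, at the top of the barrier 1.19 Å, in the final form 1.21 Å. C7-C5 keeps the value 1.55 Å from start to end. The neighbouring bonds take part as well. A turn about C4-N3 comes with the motion. The tilt about C4-N3, counted from flat, goes from about 55° in the starting form to about 35° at the top of the barrier and to about 65° in the final form. A turn about C7-C5 comes with the motion. The potential aims to copy ωB97M-V with def2-TZVPD. The energies complete the walk along the same path. Gas-phase electronic energy is meant, measured from the first minimum. The path crosses a saddle point 16.2 kcal/mol above the start. A single starting conformer stands behind the barrier. The second minimum sits 3.9 kcal/mol above the first. The final form faces a return barrier of 12.3 kcal/mol.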